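In `O=[C:4](O)[N:3](O)C[C:5](=O)[OH:8]>>O=[C:5]1C[N:3]1O.O=[C:4](O)[OH:8]`, two bonds have to be made and two broken: N3-C5 forms, C4-O8 forms, C5-O8 breaks and N3-C4 breaks. A class here gathers steps in which the same bonds change; in this step a carbon-nitrogen bond forms, a carbon-oxygen bond forms, a carbon-nitrogen bond breaks and a carbon-oxygen bond breaks; its fellow members are steps that start from one molecule, from two public data sets, recomputed here. Membership goes by the changing bonds and by which of them share an atom, not by what else the molecule bears; the largest member has 10 non-hydrogen atoms.

What is the starting molecule? It is the open chain `O=[C:5]([OH:8])C[N:3](O)[C:4](=O)O`, and N3 is its branching point. That nitrogen bears a hydroxyl group, the carboxyl carbon C4 and a methylene carbon. C4 carries a carbonyl oxygen and a hydroxyl group besides its bond to N3. The methylene carbon links N3 to C5, the carbon of a second carboxyl group, where O8 is the hydroxyl oxygen and a carbonyl oxygen stands beside it.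

Which atoms take part in the exchange? O8 passes from C5 to C4, and N3 exchanges its partner C4 for C5. At the saddle point the reacting atoms N3, C4, O8 and C5 form a ring of four atoms.

What comes out of the step? Two molecules appear. One is `O=[C:5]1C[N:3]1O`, with a new three-membered ring made of N3, the methylene carbon and C5; C5 is now a ring carbonyl carbon bonded to nitrogen. The other is carbonic acid, `O=[C:4](O)[OH:8]`, in which C4 bears three oxygen atoms, O8 among them.

Electronic energies in the gas phase, barriers from the minimum at the reactant end of the path; both levels on geometries from B3LYP-D3(BJ)/def2-SVP. -1.3 kcal/mol: by so much this step's barrier moves from B3LYP-D3(BJ)/def2-SVP, 83.7 kcal/mol, to ωB97M-V/def2-TZVP, 82.4 kcal/mol. Eight of ten of the 107 steps of its class computed alike show a move between -1.9 kcal/mol and +6.9 kcal/mol, with a median of +1.4 kcal/mol: this step lies inside that span. Here the allowance outweighs the class's median move, +1.4 kcal/mol; the barrier at ωB97M-V/def2-TZVP of a next step computed alike is estimated by its barrier at B3LYP-D3(BJ)/def2-SVP with the class's median added, give or take 5.5 kcal/mol: of the steps counted, eight of ten or more bear that out. Taken as it is, this step's barrier at B3LYP-D3(BJ)/def2-SVP misses the one at ωB97M-V/def2-TZVP by 1.3 kcal/mol; the sum with the median, 85.1 kcal/mol, is 2.7 kcal/mol off, within the allowance; for this one step adding the median widens the miss. This step is one of the 107 steps counted.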